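The forecaster could see the structures, the bonds that change, the level and the medium, and it could see no computed number. The step as drawn is `C[c:4]1[n:8][n:9](Cc2ccccc2)[c:5](=O)[o:3]1>>C[C:4]#[N+:8][N-:9]Cc1ccccc1.O=[C:5]=[O:3]`. The step drawn here, read from left to right, is a loss of carbon dioxide from a 1,3,4-oxadiazol-2(3H)-one to a nitrile imine.

The reactant is a five-membered ring built from C4, N8, N9, C5 and O3. C4 carries a methyl group, N9 carries a benzyl group, and C5 carries a carbonyl oxygen outside the ring. Two ring bonds break, C4-O3 and N9-C5, and the ring falls into two fragments. C5 leaves with O3 and the carbonyl oxygen as carbon dioxide, `O=C=O`. C4, N8 and N9 stay joined in the open chain of `C[C:4]#[N+:8][N-:9]Cc1ccccc1`, which has a triple bond between C4 and N8 and opposite formal charges on N8 and N9.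

The forecaster reasoned that carbon dioxide would be a very stable fragment to release. It expected that pull to weaken both ring bonds at once. It thought the methyl group and the benzyl group would donate modestly and support the developing dipole. The forecaster judged that the nitrile imine would still be a high-energy, reactive dipole. It also thought the ring being broken would have some delocalized stabilization of its own. The forecaster concluded that the step should be appreciably endothermic even with carbon dioxide as the partner. An endothermic fragmentation in the gas phase should place the transition state toward the products, and the overall geometry should therefore be late. The forecaster inferred a barrier in the range of thermal ring splittings that would need strong heating. The forecaster thought C4-O3 would carry the greater part of the reorganization as the carbonyl carbon straightens. It expected the amide-like N9-C5 to be reluctant to stretch. Both bonds should lie beyond their ground-state lengths, with N9-C5 the shorter of the two.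

The calculation starts from an optimised ring that holds C4-O3 at 1.36 Å at the reactant end of the path and N9-C5 at 1.37 Å. Stretching these two bonds leads to the saddle point of the step. The optimised geometry there has C4-O3 at 2.48 Å at the transition state. The forecast of 2.05 Å for C4-O3 is 0.43 Å shorter than the calculated value. Beside it stands N9-C5 at 1.66 Å; the forecast of 1.78 Å for N9-C5 is 0.12 Å longer than the calculated value and counts as a hit.

Lengths alone leave open how much of each bond remains, and bond orders speak to that. The bond orders are of Wiberg's kind, in the IAO basis and the charges are IAO charges, at B3LYP-D3(BJ)/def2-SVP. The two breaking bonds stand at a C4-O3 bond order of 0.11 at the transition state and an N9-C5 bond order of 0.63. The remaining bonds of the ring atoms appear with a C4-N8 bond order of 2.29, a C5-O3 bond order of 1.59 and an N8-N9 bond order of 1.24.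

The atoms at the ends of the first breaking bond come next. For the ring oxygen the calculation sets O3 with a charge of -0.31 e at the reactant end of the path beside O3 with a charge of -0.53 e at the transition state. Its former partner appears as C4 with a charge of 0.31 e at the reactant end of the path beside C4 with a charge of 0.23 e at the transition state.

How far has each bond come on its way to the products? C4-O3 has covered 90% of the way to its product bond order, and N9-C5 has covered 46% of the way to its product bond order. The two breaking bonds have made 68% of their change in bond order on average. The blind forecast that the transition state would be late holds: the saddle point is late. Along the path N9-C5 lags behind C4-O3. The path has a single stage.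

What remains is the energy of the step. The level is ωB97M-V/def2-TZVP//B3LYP-D3(BJ)/def2-SVP in the gas phase and the energies are given in electronic energy, unless something else is named; a barrier is counted from the minimum at the reactant end of the path. The two ends of the path are separated by a reaction energy of 48.1 kcal/mol in electronic energy between the minima at the two ends of the path at ωB97M-V/def2-TZVP//B3LYP-D3(BJ)/def2-SVP in the gas phase. How high is the saddle point above the ring? The barrier in electronic energy above the minimum at the reactant end of the path in the gas phase, always with the saddle point and the minima on both sides as optimised at B3LYP-D3(BJ)/def2-SVP, comes to 53.2 kcal/mol at B3LYP-D3(BJ)/def2-SVP, 55.9 kcal/mol at M06-2X/6-311+G(d,p), 56.9 kcal/mol at M06-2X/def2-TZVP, 59.4 kcal/mol at ωB97X-D/def2-SVP and 58.3 kcal/mol at ωB97M-V/def2-TZVP. The blind forecast of 38.0 kcal/mol for the barrier in electronic energy above the minimum at the reactant end of the path at ωB97M-V/def2-TZVP//B3LYP-D3(BJ)/def2-SVP in the gas phase lies 20.3 kcal/mol under the calculated value.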